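A: One bond has to be made and one broken in `C/[N:3]=[CH:8]/[O:9][c:7]1ncc(C2CC2)cn1>>C[N:3]([CH:8]=[O:9])[c:7]1ncc(C2CC2)cn1`: C7-N3 forms and C7-O9 breaks.

B: So C7 trades its oxygen for a nitrogen? What is attached to each of those atoms?

A: C7 is the ring carbon between the two ring nitrogens of a six-membered ring, and the same ring carries a cyclopropyl group, drawn alike on both sides. N3 keeps its methyl group, and C8, with its one hydrogen, stays joined to both N3 and O9. As drawn, C8-N3 drops to a single bond and O9-C8 rises to a double bond.

B: What do we call the step?

A: As drawn, from left to right, this step is a Chapman rearrangement.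

B: Where do the structures come from?

A: The saddle point and the minima on both sides were optimised at B3LYP-D3(BJ)/def2-SVP. Every other level here is a single point on those structures.

B: Then the questions are open. How far does each level stand from the geometry's own level? How high is the barrier at each level, and what is the reaction energy at each?

A: One convention before any energy. Unless something else is named, an energy here is an electronic energy at B3LYP-D3(BJ)/def2-SVP in the gas phase and a barrier is counted from the reactant at its lowest located minimum.

B: Shifts before barriers, then. Start with B3LYP-D3(BJ)/6-31G(d). What does it do?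

A: Set against B3LYP-D3(BJ)/def2-SVP, B3LYP-D3(BJ)/6-31G(d)//B3LYP-D3(BJ)/def2-SVP moves the barrier, counted from the reactant at its lowest located minimum, by 0.7 kcal/mol: the two values count as about the same; both barriers are in electronic energy in the gas phase.

B: And PBE0-D3(BJ)/def2-SVP, which has the basis set of the geometry's own level?

A: Set against B3LYP-D3(BJ)/def2-SVP, PBE0-D3(BJ)/def2-SVP//B3LYP-D3(BJ)/def2-SVP lowers the barrier, counted from the reactant at its lowest located minimum, by 1.9 kcal/mol; both barriers are in electronic energy in the gas phase.

B: Three levels remain, all with one shared basis set. What about M06-2X/def2-TZVP?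

A: Set against B3LYP-D3(BJ)/def2-SVP, M06-2X/def2-TZVP//B3LYP-D3(BJ)/def2-SVP raises the barrier, counted from the reactant at its lowest located minimum, by 4.0 kcal/mol; both barriers are in electronic energy in the gas phase.

B: ωB97X-D/def2-TZVP?

A: Set against B3LYP-D3(BJ)/def2-SVP, ωB97X-D/def2-TZVP//B3LYP-D3(BJ)/def2-SVP raises the barrier, counted from the reactant at its lowest located minimum, by 1.4 kcal/mol; both barriers are in electronic energy in the gas phase.

B: And ωB97M-V/def2-TZVP?

A: Set against B3LYP-D3(BJ)/def2-SVP, ωB97M-V/def2-TZVP//B3LYP-D3(BJ)/def2-SVP raises the barrier, counted from the reactant at its lowest located minimum, by 1.5 kcal/mol; both barriers are in electronic energy in the gas phase.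

B: Now the barriers themselves, in that same order, opening with the geometry's own level. What are they?

A: The step has a 35.6 kcal/mol barrier above the reactant at its lowest located minimum, in electronic energy at B3LYP-D3(BJ)/def2-SVP in the gas phase. Next comes a 36.3 kcal/mol barrier above the reactant at its lowest located minimum, in electronic energy at B3LYP-D3(BJ)/6-31G(d)//B3LYP-D3(BJ)/def2-SVP in the gas phase. Then there is a 33.7 kcal/mol barrier above the reactant at its lowest located minimum, in electronic energy at PBE0-D3(BJ)/def2-SVP//B3LYP-D3(BJ)/def2-SVP in the gas phase.

B: And the three levels that share a basis set?

A: The calculation has a 39.6 kcal/mol barrier above the reactant at its lowest located minimum, in electronic energy at M06-2X/def2-TZVP//B3LYP-D3(BJ)/def2-SVP in the gas phase. Next stands a 37.0 kcal/mol barrier above the reactant at its lowest located minimum, in electronic energy at ωB97X-D/def2-TZVP//B3LYP-D3(BJ)/def2-SVP in the gas phase. The third of them gives a 37.1 kcal/mol barrier above the reactant at its lowest located minimum, in electronic energy at ωB97M-V/def2-TZVP//B3LYP-D3(BJ)/def2-SVP in the gas phase.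

B: What about the two ends of the step, the reactant and the product, taken in the same order of levels?

A: The step comes with a reaction energy of -27.9 kcal/mol between the reactant and the product, each at its lowest located minimum, in electronic energy at B3LYP-D3(BJ)/def2-SVP in the gas phase. Next comes a reaction energy of -25.9 kcal/mol between the reactant and the product, each at its lowest located minimum, in electronic energy at B3LYP-D3(BJ)/6-31G(d)//B3LYP-D3(BJ)/def2-SVP in the gas phase. Then there is a reaction energy of -29.2 kcal/mol between the reactant and the product, each at its lowest located minimum, in electronic energy at PBE0-D3(BJ)/def2-SVP//B3LYP-D3(BJ)/def2-SVP in the gas phase. The three remaining levels open with a reaction energy of -23.7 kcal/mol between the reactant and the product, each at its lowest located minimum, in electronic energy at M06-2X/def2-TZVP//B3LYP-D3(BJ)/def2-SVP in the gas phase. After it stands a reaction energy of -25.2 kcal/mol between the reactant and the product, each at its lowest located minimum, in electronic energy at ωB97X-D/def2-TZVP//B3LYP-D3(BJ)/def2-SVP in the gas phase. The series closes with a reaction energy of -23.7 kcal/mol between the reactant and the product, each at its lowest located minimum, in electronic energy at ωB97M-V/def2-TZVP//B3LYP-D3(BJ)/def2-SVP in the gas phase.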